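`C1C[N:2](C)[C@@H](c2ccc(cc21)O)c1ccccc1.[CH3:9][Br:1]`

Two bonds carry this step, N2-C9 and C9-Br1, in `C1C[N:2](C)[C@@H](c2ccc(cc21)O)c1ccccc1.[CH3:9][Br:1]>>c12c(CC[N+:2]([C@@H]2c2ccccc2)(C)[CH3:9])cc(O)cc1.[Br-:1]`. N2-C9 forms and C9-Br1 breaks. The methyl carbon C9 is bonded to Br1 in the reactants and to N2 in the product, where N2 bears a positive formal charge and two methyl groups, and Br1 stands alone as bromide. The change drawn is a displacement of halide from an alkyl halide by a tertiary amine.

How high is the barrier of this step? One saddle point can be quoted as several correct numbers: which one is meant, in which kind of energy, and from which zero?

The question of height needs a convention: numbers mean gas-phase electronic energy, counted from the separate molecules, unless said otherwise. Structures and energies were obtained with OrbMol v2 (a neural network potential). On that footing the step has a barrier of 19.9 kcal/mol above the separate molecules, in electronic energy. The path was traced from a single initial conformer.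

What becomes of this figure when the bare electronic energy gives way to free energy? In the treatment of low modes after Grimme, the entropy of each vibration lies between that of a harmonic oscillator and that of a free rotor, the softer the vibration the closer to the rotor, while zero-point energy and enthalpy stay harmonic. On the scale of free energy (low modes after Grimme, 298 K, 1 atm), the barrier counted from the isolated molecules is 12.9 kcal/mol above its value in electronic energy. The step then has a barrier of 32.8 kcal/mol above the isolated molecules, in free energy.

Where does the count begin? Two partners offer two zeros: the molecules taken apart, and the minimum that they form with each other. From the complex of both partners the electronic barrier is 5.5 kcal/mol higher than from the separated molecules.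

Which figures belong to that second zero? This step has a barrier of 25.4 kcal/mol above the partners' complex, in electronic energy. The same saddle point also carries a barrier of 27.0 kcal/mol above the complex of the two partners, in free energy. The potential imitates ωB97M-V in def2-TZVPD.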